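Bonds to make in `Clc1ccc([N:8]=[N+:7]=[N-:1])cc1.CS[C:6]#[C:3]C>>CS[c:6]1[n:1][n:7][n:8](-c2ccc(Cl)cc2)[c:3]1C`: N8-C3 and N1-C6. No bond breaks as drawn, and no atom leaves either molecule. Reading the labels off the structures, the azide chain runs N8, N7, N1, with the para-chlorophenyl ring on N8 and N1 at the open end. N7 carries the formal plus charge and N1 the formal minus charge. The alkyne carbons are C3, which carries the methyl group, and C6, which carries the methylsulfanyl group. Joining N8 to C3 and N1 to C6 closes the chain onto the alkyne, so the product has a five-membered ring made of C6, N1, N7, N8 and C3. Each substituent stays on its atom: the aryl ring on N8, the methyl group on C3, the sulfur group on C6.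

As drawn, from left to right, this step is a 1,3-dipolar cycloaddition of an azide to an alkyne.

The saddle point and the minima on both sides were optimised at B3LYP-D3(BJ)/def2-SVP, and every other level in these notes is a single point on those geometries. What do I want to keep from this? What does a change of level do to the barrier of this one saddle point, and in which direction? How high is the barrier at each level? What becomes of the reaction energy? For the bookkeeping, the level is B3LYP-D3(BJ)/def2-SVP in the gas phase, the energies are given in electronic energy and a barrier is counted from the separated molecules, unless something else is named.

Shifts go down here ahead of the barriers. For the basis-set swap alone, from B3LYP-D3(BJ)/def2-SVP to B3LYP-D3(BJ)/6-31G(d)//B3LYP-D3(BJ)/def2-SVP the barrier, counted from the separated molecules, falls by 1.8 kcal/mol; both barriers are in electronic energy in the gas phase. Changing both functional and basis set, from B3LYP-D3(BJ)/def2-SVP to ωB97M-V/def2-TZVP//B3LYP-D3(BJ)/def2-SVP the barrier, counted from the separated molecules, rises by 5.5 kcal/mol; both barriers are in electronic energy in the gas phase. For the remaining level, from B3LYP-D3(BJ)/def2-SVP to ωB97X-D/6-311+G(d,p)//B3LYP-D3(BJ)/def2-SVP the barrier, counted from the separated molecules, rises by 5.4 kcal/mol; both barriers are in electronic energy in the gas phase.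

Now the barriers themselves, in the same order of levels. The starting number is a 14.4 kcal/mol barrier above the separated molecules, in electronic energy at B3LYP-D3(BJ)/def2-SVP in the gas phase. With the basis set swapped, the step faces a 12.6 kcal/mol barrier above the separated molecules, in electronic energy at B3LYP-D3(BJ)/6-31G(d)//B3LYP-D3(BJ)/def2-SVP in the gas phase. The next entry is a 19.9 kcal/mol barrier above the separated molecules, in electronic energy at ωB97M-V/def2-TZVP//B3LYP-D3(BJ)/def2-SVP in the gas phase. Last of the four comes a 19.8 kcal/mol barrier above the separated molecules, in electronic energy at ωB97X-D/6-311+G(d,p)//B3LYP-D3(BJ)/def2-SVP in the gas phase.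

Now the other end of the path, with the levels in the same order again. Going from the azide and the alkyne to the ring, the calculation has a reaction energy that comes to -69.1 kcal/mol between the separate, relaxed molecules of the two sides, in electronic energy at B3LYP-D3(BJ)/def2-SVP in the gas phase. For the basis-set swap, the step shows a reaction energy that comes to -71.1 kcal/mol between the separate, relaxed molecules of the two sides, in electronic energy at B3LYP-D3(BJ)/6-31G(d)//B3LYP-D3(BJ)/def2-SVP in the gas phase. Next is a reaction energy that comes to -70.1 kcal/mol between the separate, relaxed molecules of the two sides, in electronic energy at ωB97M-V/def2-TZVP//B3LYP-D3(BJ)/def2-SVP in the gas phase. Closing these notes, there is a reaction energy that comes to -71.4 kcal/mol between the separate, relaxed molecules of the two sides, in electronic energy at ωB97X-D/6-311+G(d,p)//B3LYP-D3(BJ)/def2-SVP in the gas phase.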